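`O=C1CC[N+:5](=[CH2:6])[N-:3]1.C/[CH:1]=[CH:8]\CC#N>>C[C@@H:1]1[CH2:6][N:5]2CCC(=O)[N:3]2[C@@H:8]1CC#N`

`O=C1CC[N+:5](=[CH2:6])[N-:3]1.C/[CH:1]=[CH:8]\OC(F)(F)F>>C[C@H:1]1[CH2:6][N:5]2CCC(=O)[N:3]2[C@H:8]1OC(F)(F)F`

Taken from left to right as drawn, each of the two reactions is a 1,3-dipolar cycloaddition of an azomethine imine to an alkene.

Both reactions start from the same partner on the left-hand side, a five-membered ring that holds a carbonyl group and two adjacent nitrogens, with a methylene end on one of those nitrogens. In that partner C6 is the methylene carbon, double-bonded to N5, which carries the positive formal charge; N3, the neighbour of the carbonyl carbon, carries the negative one. The other molecule on the left-hand side is an alkene in each case, with a methyl group on C1 and a double bond between C1 and C8.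

The right-hand side of the cyanomethyl member and of the trifluoromethoxy member is a single neutral molecule, with two five-membered rings sharing the nitrogen-nitrogen bond. Two bonds form in both members: C6-C1 and N3-C8. C6-N5 drops to a single bond, and C1-C8 drops to a single bond. Neither of those atom pairs comes apart, and the formal charges on N5 and N3 are gone. The new ring runs through C6, C1, C8, N3 and N5.

The one group that changes sits on C8, an atom whose bonds change, and it stays there on the right-hand side. In the cyanomethyl member C8 carries a methylene carbon bearing the cyano group. In the trifluoromethoxy member C8 carries an oxygen bearing the trifluoromethyl group. On the right-hand side C8 is bonded to N3, to C1 and to that group.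

Both reaction energies are defined alike: the difference between the separate, relaxed molecules of the two sides, with the left-hand side subtracted; the four numbers rest on the structures optimised in the gas phase; the reaction energies compared are electronic ones, from the single level B3LYP-D3(BJ)/def2-SVP; a difference of 1.0 kcal/mol or less is too close to call; above that, the lower reaction energy is the more negative or less positive one.

For the reaction energy in the gas phase the calculation returns -45.1 kcal/mol for the cyanomethyl member and -44.4 kcal/mol for the trifluoromethoxy member; the two differ by 0.7 kcal/mol: too close to call.

The cyanomethyl member's reaction energy in a conductor-like polarizable continuum model of acetonitrile amounts to -36.9 kcal/mol, the trifluoromethoxy member's to -38.2 kcal/mol; the trifluoromethoxy member's reaction energy is the lower of the two, by 1.3 kcal/mol.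

The difference, the trifluoromethoxy member's reaction energy less the cyanomethyl member's, is what a formal exchange would cost or give: the trifluoromethoxy member's reaction forwards together with the cyanomethyl member's backwards.

The cyanomethyl member's reaction energy shifts by +8.2 kcal/mol between the gas phase and the conductor-like model of acetonitrile; the trifluoromethoxy member's shifts by +6.2 kcal/mol; that takes the difference from +0.7 kcal/mol to -1.3 kcal/mol: a change of 2.0 kcal/mol.

For this class the count runs over 288 pairs, which draw on 303 reactions: this change of medium shifts a reaction energy by 5.5 kcal/mol and the difference within a pair by 0.8 kcal/mol, median sizes; in eight pairs out of ten the difference changes by at most 1.6 kcal/mol; ranking is possible in the gas phase for 200 pairs: in the conductor-like model of acetonitrile the ranking comes out the same in 165, opposite in 3, too close to call in 32; this pair is one of the pairs counted for the class.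

On a further pair from this class, the difference in the gas phase is kept as the estimate in the conductor-like model of acetonitrile, with 1.6 kcal/mol either way covering eight cases out of ten; in 165 of the 200 ranked pairs the lower member stays the same; one reaction energy alone shifts by 5.5 kcal/mol in the median, at least double the 0.8 kcal/mol of a difference; the 1.6 kcal/mol reflects how the differences scatter, not how accurate the continuum model is.

The rule, applied to this pair, misses by 2.0 kcal/mol, outside the 1.6 kcal/mol allowed; and a ranking is possible in the conductor-like model of acetonitrile (the trifluoromethoxy member lower) but not in the gas phase.

How often such an estimate holds was counted on some computed cases of the class; for further cases it may hold less often.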